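What has to be made and broken in `N#C[C:9]#[N+:6][O-:5].CSC1=CC(=O)[CH:7]=[CH:4]C1=O>>CSC1=CC(=O)[C@H:7]2[C:9](C#N)=[N:6][O:5][C@H:4]2C1=O`? C9-C7 forms and O5-C4 forms. In `N#C[C:9]#[N+:6][O-:5]`, C9 carries the cyano group, C9-N6 is drawn triple, N6 bears a positive formal charge and O5 a negative one. In `CSC1=CC(=O)[CH:7]=[CH:4]C1=O`, C7 and C4 are the two carbons of a ring double bond, and each of them stands next to a carbonyl carbon of the six-membered ring. C7-C4 drops to a single bond. C9-N6, triple on the left, is double on the right. The drawing shows no bond lost entirely, and the product carries no formal charges. C7, C9, N6, O5 and C4 make up a ring of five atoms, fused to the six-membered ring along C7-C4.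

As drawn, from left to right, this step is a 1,3-dipolar cycloaddition of a nitrile oxide to an alkene.

A sceptic stops here and asks what a quoted barrier for this step actually refers to. From which starting point is it counted? By which method is the energy worked out? Does one saddle point carry one number at all? Take a convention to begin with: the level is ωB97M-V/def2-TZVP//B3LYP-D3(BJ)/def2-SVP in the gas phase, the energies are given in electronic energy and a barrier is counted from the separated molecules, unless something else is named. The calculation places the saddle point at a barrier of 12.4 kcal/mol at ωB97M-V/def2-TZVP//B3LYP-D3(BJ)/def2-SVP in the gas phase, in electronic energy, above the separated molecules.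

Is that starting point the only one available? The two partners also form a complex, a minimum at the reactant end of the path. The same saddle point carries a barrier of 16.2 kcal/mol at ωB97M-V/def2-TZVP//B3LYP-D3(BJ)/def2-SVP in the gas phase, in electronic energy, above the complex of the two partners. How far apart do the two starting points lie on the geometry's own method? Counted from the complex of the two partners the barrier in electronic energy at B3LYP-D3(BJ)/def2-SVP in the gas phase is 5.4 kcal/mol higher than counted from the separated molecules. Keep basis-set superposition in mind: with a double-zeta basis, partners that sit close use each other's basis functions, so the complex and the saddle point both come out a few kcal/mol too low relative to the separated molecules.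

That settles the question of the zero, and the question of the method remains open. The structures stay fixed from here on, and only the energy evaluated on them is exchanged. What does each method give for the same three stationary points? On these geometries, the barrier in electronic energy above the separated molecules in the gas phase, always with the saddle point and the minima on both sides as optimised at B3LYP-D3(BJ)/def2-SVP, comes to 8.8 kcal/mol at B3LYP-D3(BJ)/def2-SVP, 11.3 kcal/mol at B3LYP-D3(BJ)/def2-TZVP, 13.7 kcal/mol at M06-2X/6-311+G(d,p), 12.3 kcal/mol at M06-2X/6-31G(d) and 12.4 kcal/mol at ωB97M-V/def2-TZVP.

Each method also has to be held against the one that produced the geometries, one comparison at a time. For the triple-zeta basis on the same functional, going from B3LYP-D3(BJ)/def2-SVP to B3LYP-D3(BJ)/def2-TZVP//B3LYP-D3(BJ)/def2-SVP, in electronic energy in the gas phase, raises the barrier, counted from the separated molecules, by 2.5 kcal/mol. Turning to the other functional, going from B3LYP-D3(BJ)/def2-SVP to M06-2X/6-31G(d)//B3LYP-D3(BJ)/def2-SVP, in electronic energy in the gas phase, raises the barrier, counted from the separated molecules, by 3.5 kcal/mol. With its extended basis, going from B3LYP-D3(BJ)/def2-SVP to M06-2X/6-311+G(d,p)//B3LYP-D3(BJ)/def2-SVP, in electronic energy in the gas phase, raises the barrier, counted from the separated molecules, by 4.9 kcal/mol.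

One thing is left to ask: where does the step lead, once the new ring stands? The path ends with a -38.2 kcal/mol reaction energy at ωB97M-V/def2-TZVP//B3LYP-D3(BJ)/def2-SVP in the gas phase, in electronic energy, between the minima at the two ends of the path. The geometry's own method gives a -26.1 kcal/mol reaction energy at B3LYP-D3(BJ)/def2-SVP in the gas phase, in electronic energy, between the minima at the two ends of the path.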